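The step as drawn is `C1CC1[C:3]#[N+:1][O-:6].C[C:2]#[CH:7]>>C[c:2]1[c:3](C2CC2)[n:1][o:6][cH:7]1`. A cyclopropyl group sits on C3, which is bonded to N1, and N1 in turn carries O6; formal charges stand on these last two atoms, plus on N1 and minus on O6. In the alkyne, C2 bears a methyl group and C7 bears a hydrogen. As drawn, from left to right, this step is a 1,3-dipolar cycloaddition of a nitrile oxide to an alkyne. Two bonds form, C3-C2 and O6-C7. The product `C[c:2]1[cH:7][o:6][n:1][c:3]1C1CC1` holds a five-membered ring made of C2, C3, N1, O6 and C7. Two separate molecules enter the step and one leaves it.

How high is the saddle point between them? That question is incomplete until the kind of energy is named. Which way does the height move when zero-point energy, enthalpy and free energy are taken in turn? What does the treatment of low modes change, and what does the standard state change?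

Energies are given in electronic energy at ωB97M-V/def2-TZVP//B3LYP-D3(BJ)/def2-SVP in the gas phase and a barrier is counted from the separated molecules, unless something else is named. The starting figure, the bare electronic energy, is a barrier of 16.3 kcal/mol at ωB97M-V/def2-TZVP//B3LYP-D3(BJ)/def2-SVP in the gas phase, in electronic energy, above the separated molecules. Every figure from here on belongs to this same saddle point, and the kind of energy is what varies. Zero-point energy comes in first, giving a barrier of 17.4 kcal/mol at ωB97M-V/def2-TZVP//B3LYP-D3(BJ)/def2-SVP in the gas phase, in electronic energy with zero-point energy, above the separated molecules. Enthalpy is the next kind, with a barrier of 16.7 kcal/mol at ωB97M-V/def2-TZVP//B3LYP-D3(BJ)/def2-SVP in the gas phase, in enthalpy, above the separated molecules. The barrier, counted from the separated molecules, moves by 0.4 kcal/mol when enthalpy takes the place of electronic energy at B3LYP-D3(BJ)/def2-SVP in the gas phase: the two values count as about the same.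

Free energy is the kind after that, and here the calculation arrives at a barrier of 28.5 kcal/mol at ωB97M-V/def2-TZVP//B3LYP-D3(BJ)/def2-SVP in the gas phase, in free energy (harmonic, 1 atm), above the separated molecules. The barrier, counted from the separated molecules, rises by 12.2 kcal/mol when free energy (harmonic, 1 atm) takes the place of electronic energy at B3LYP-D3(BJ)/def2-SVP in the gas phase.

The treatment of low modes after Grimme gives each vibration an entropy between that of a harmonic oscillator and that of a free rotor, closer to the rotor the softer the vibration, while zero-point energy and enthalpy stay harmonic. With that treatment the saddle point carries a barrier of 28.8 kcal/mol at ωB97M-V/def2-TZVP//B3LYP-D3(BJ)/def2-SVP in the gas phase, in free energy (low modes after Grimme, 1 atm), above the separated molecules.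

The standard state is the remaining choice. Taken with harmonic vibrations, it brings a barrier of 26.6 kcal/mol at ωB97M-V/def2-TZVP//B3LYP-D3(BJ)/def2-SVP in the gas phase, in free energy (harmonic, 1 M), above the separated molecules. Taken with the low modes after Grimme, it brings a barrier of 26.9 kcal/mol at ωB97M-V/def2-TZVP//B3LYP-D3(BJ)/def2-SVP in the gas phase, in free energy (low modes after Grimme, 1 M), above the separated molecules.

The path ends at the five-membered ring. The step shows a reaction energy of -77.0 kcal/mol at ωB97M-V/def2-TZVP//B3LYP-D3(BJ)/def2-SVP in the gas phase, in electronic energy, between the minima at the two ends of the path. The calculation also reports a reaction energy of -72.9 kcal/mol at B3LYP-D3(BJ)/def2-SVP in the gas phase, in electronic energy, between the minima at the two ends of the path.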